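At the reactant end of the path the molecule is still the one on the left of this labelled reaction: `C1CC(/[CH:9]=[CH:6]/[CH2:4][SiH3:2])C1>>C1CC([C@@H:9]([SiH3:2])[CH:6]=[CH2:4])C1`. Read it from the ring outward. A cyclobutane ring carries C9 on one of its carbons, C9 is double-bonded to C6, C6 is joined to the methylene carbon C4, and C4 holds the silyl group through Si2. On the right of the arrow the silyl group stands on C9, which now carries the ring, a hydrogen, the silyl group and C6, while C6 and C4 make up a terminal vinyl group. C9 is therefore a stereocentre in the drawing.

As drawn, from left to right, this step is a 1,3-silyl shift of an allylsilane.

The four carbons of the ring are drawn alike on both sides. The drawn changes sit on Si2 and on the chain of C4, C6 and C9. Si2-C9 forms and Si2-C4 breaks. C4-C6 rises to a double bond, and C6-C9 drops to a single bond. Each chain carbon keeps its hydrogens as drawn: two on C4, one on C6, one on C9. The silyl group thus leaves one end of a three-carbon chain and arrives at the other end, and the double bond moves one place along.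

What the drawing leaves open is how the path between the two ends runs, and that takes numbers. For those, unless something else is named, barriers are counted from the minimum at the reactant end of the path and given in electronic energy, in the gas phase, at B3LYP-D3(BJ)/def2-SVP. Bond orders are Wiberg bond orders in the IAO basis.

Look at the two bonds to silicon, Si2-C9 and Si2-C4: the point at 3% of the stretch of the path in which the bonds change has an electronic energy at B3LYP-D3(BJ)/def2-SVP in the gas phase of 21.9 kcal/mol above the minimum at the reactant end of the path, with 2.72 Å for Si2-C9 (bond order 0.05), 1.94 Å for Si2-C4 (0.83).

Where does the transition state lie? The transition state lies at 50% of the stretch of the path in which the bonds change.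

How high is that point? The calculation gives a barrier that comes to 50.8 kcal/mol in electronic energy above the minimum at the reactant end of the path at B3LYP-D3(BJ)/def2-SVP in the gas phase. Beside it stands a barrier that comes to 48.7 kcal/mol in electronic energy above the minimum at the reactant end of the path at ωB97M-V/def2-TZVP//B3LYP-D3(BJ)/def2-SVP in the gas phase.

Is this transition state early, central or late? Early or late is judged here by the bond orders: on average the two forming and breaking bonds have come 50% of their way at the transition state (early under 40%, late over 60%), which makes it central; the place on the way, in per cent of the stretch, is a second measure. The path has a single stage.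

Beyond the transition state, look again at Si2-C9 and Si2-C4: the point at 97% of the stretch of the path in which the bonds change has an electronic energy at B3LYP-D3(BJ)/def2-SVP in the gas phase of 21.0 kcal/mol above the minimum at the reactant end of the path, with 1.97 Å for Si2-C9 (bond order 0.81), 2.79 Å for Si2-C4 (0.05).

From the point at 97% of that stretch the energy has 18.0 kcal/mol yet to fall to the minimum at the product end of the path. The step as drawn has a reaction energy of 3.0 kcal/mol in electronic energy between the minima at the two ends of the path at B3LYP-D3(BJ)/def2-SVP in the gas phase.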